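The first thing the forecaster thought on seeing `O=C(O[C@@H]([CH:6]=[CH2:3])c1cc(OC)c(OCC)cc1)[C@@H]1C(C)(C)[C@@H]1C=C(C)C.C1C(CCCC1)[C:4]#[N+:5][O-:7]>>C(O[C@H](c1ccc(OCC)c(c1)OC)[C@@H:6]1[O:7][N:5]=[C:4](C2CCCCC2)[CH2:3]1)([C@@H]1C(C)(C)[C@@H]1C=C(C)C)=O` was that the two new bonds would form unevenly. The forecaster saw the drawings, the changing bonds, the method and the questions, but no number. The drawing shows a cycloaddition of a nitrile oxide to a terminal alkene.

C3 is the terminal methylene carbon of the vinyl group, and C6 is its inner carbon, joined to the carbon that bears the ester oxygen and the aryl ring. C4 carries the cyclohexyl ring and is triply bonded to N5, which bears O7. In the product C3 is bonded to C4 and C6 to O7. The product carries a new five-membered ring.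

The forecaster reasoned that C3-C4 would be the shorter contact at the transition state. It reasoned that C4 would have the larger orbital coefficient and that terminal C3 would be easy to reach. The C6-O7 contact was expected to be longer, since the forecaster assumed that the substituent on C6 would impede it. Both contacts should be long, because the forecaster judged the step to be strongly exothermic.

For the barrier, the forecaster assumed that the alkene would be unactivated because the benzylic carbon would separate it from the aryl ring. The ester oxygen should have only a mild effect on reactivity. The main cost was expected to come from bending the nitrile oxide and beginning to break the alkene pi bond. The large substrate should bind the polar nitrile oxide through contacts with the ester group and the aromatic ring. Part of that binding should be lost at the more constrained transition state, which would enlarge the barrier.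

The neural network potential OrbMol v2 provided the geometries and energies. The potential was fitted to ωB97M-V with def2-TZVPD. A small network taught on similar steps at the potential's target DFT level corrected geometries and energies alike. Gas-phase electronic energy is meant, counted from the complex of the two partners. The climb comes out as a 17.3 kcal/mol barrier, and the blind guess of 15.0 kcal/mol for the barrier came out 2.3 kcal/mol too low. The step as a whole carries a reaction energy that comes to -45.5 kcal/mol between the path's two minima. Only one starting arrangement and conformer of the partners was followed.

The bonds are the next question. GFN2-xTB supplied both the charges and the Wiberg bond orders. The computation returns a C3-C4 bond order of 0.26 at the saddle point and a C6-O7 bond order of 0.19. Beside them stand a C3-C6 bond order of 1.70, a C4-N5 bond order of 2.11 and an N5-O7 bond order of 1.35.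

The optimised structures have C3-C4 of length 1.50 Å at the path's end, with a C6-O7 distance of 1.44 Å in the path's last minimum. For the carbon-carbon contact, the computed geometry has C3-C4 at 2.18 Å in the transition state, and the forecast of 2.24 Å for C3-C4 was 0.06 Å too long. The carbon-oxygen contact comes to C6-O7 measuring 2.28 Å at the saddle, and the forecast of 2.42 Å for C6-O7 turned out 0.14 Å too long.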